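Let us start with what the drawing of `C/[C:9](=[N:7]\O)[CH:3](C)[C:4]#N` tells us. C9 carries a methyl group and is doubly bonded to N7, and N7 carries a hydroxyl group. Next door, C3 holds a hydrogen, a methyl group and the cyano group, whose carbon is C4. So the cyano carbon sits three bonds away from the nitrogen, with C3 and C9 in between.

Now we look at the other side, `C/[C:9]([N:7](O)[C:4]#N)=[CH:3]/C`. The cyano group has moved. The C3-C4 bond breaks, and N7-C4 forms. As drawn, C3-C9 rises to a double bond, and C9-N7 drops to a single bond. N7 keeps its hydroxyl group throughout, and C3 keeps its hydrogen and its methyl group. At the saddle point the reacting atoms C4, C3, C9 and N7 form a ring of four atoms.

We have one set of optimised structures for this step: the saddle point and the minimum on either side of it. Before any energy goes on the board, we fix the convention: what follows is electronic energy at B3LYP-D3(BJ)/def2-SVP in the gas phase wherever nothing else is named, with each barrier counted from the minimum at the reactant end of the path. Every other level we write down is a single point on those same structures.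

What do we want to know? How high is the climb for this cyano shift? How does the number differ when the dispersion term is left out? How does it differ at a different level altogether?

We take the shifts before the barriers. For the dispersion term, at B3LYP-D3(BJ)/def2-SVP, in electronic energy, the D3(BJ) dispersion term moves the barrier, counted from the minimum at the reactant end of the path, by 0.1 kcal/mol, which counts as about the same. For the remaining level, going from B3LYP-D3(BJ)/def2-SVP to ωB97M-V/def2-TZVP//B3LYP-D3(BJ)/def2-SVP, in electronic energy in the gas phase, raises the barrier, counted from the minimum at the reactant end of the path, by 5.6 kcal/mol.

Now the barriers themselves can go on the board, side by side: on the geometries optimised at B3LYP-D3(BJ)/def2-SVP, the saddle point's and those of the minima on both sides, the barrier in electronic energy above the minimum at the reactant end of the path in the gas phase comes to 69.9 kcal/mol at B3LYP-D3(BJ)/def2-SVP, 69.8 kcal/mol at B3LYP/def2-SVP and 75.5 kcal/mol at ωB97M-V/def2-TZVP.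

That leaves the energy between the two minima. How does the product end sit against the starting oxime? At the geometry's own level we find a reaction energy in electronic energy between the minima at the two ends of the path at B3LYP-D3(BJ)/def2-SVP in the gas phase that comes to 21.0 kcal/mol. With the dispersion term left out, the calculation has a reaction energy in electronic energy between the minima at the two ends of the path at B3LYP/def2-SVP//B3LYP-D3(BJ)/def2-SVP in the gas phase that comes to 21.2 kcal/mol. The single points at the remaining level yield a reaction energy in electronic energy between the minima at the two ends of the path at ωB97M-V/def2-TZVP//B3LYP-D3(BJ)/def2-SVP in the gas phase that comes to 25.5 kcal/mol.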